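`C[C:9](C)(c1ccc([N+](=O)[O-])cc1)[C:7](=[O:4])[N-:6][Cl:5]`

C9 is a quaternary carbon: it carries two methyl groups, a benzene ring with a nitro group in the para position, and the carbonyl carbon C7. C7 is double-bonded to O4 and single-bonded to N6. N6 has two neighbours, C7 and the chlorine atom Cl5, and it holds the formal negative charge of the anion.

The reaction as drawn is `C[C:9](C)(c1ccc([N+](=O)[O-])cc1)[C:7](=[O:4])[N-:6][Cl:5]>>C[C:9](C)(c1ccc([N+](=O)[O-])cc1)[N:6]=[C:7]=[O:4].[Cl-:5]`.

On the right-hand side N6 is bonded to C9, C7 is double-bonded to both N6 and O4, and Cl5 stands alone as a chloride ion with the negative charge. The two methyl groups and the ring remain on C9 on both sides of the arrow, and the nitro group remains on the ring. Reading the two sides against each other, C9-N6 forms, C9-C7 breaks and N6-Cl5 breaks, while C7-N6 rises to a double bond.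

The step drawn here, read from left to right, is a Hofmann rearrangement of an N-haloamide anion to an isocyanate and a halide ion.

The atoms C9, C7, N6 and Cl5 are the ones to keep in view, and the path that links the two sides is a computed one. Unless something else is named, barriers are counted from the minimum at the reactant end of the path and given in electronic energy, in a conductor-like polarizable continuum model of water, at B3LYP-D3(BJ)/ma-def2-SVP (with p functions on hydrogen); the geometries were optimised in that medium too. Bond orders are Wiberg bond orders in the IAO basis and charges are IAO charges.

Take the three labelled bonds C9-N6, C9-C7 and N6-Cl5: 3% of the way along the stretch of the path in which the bonds change, the electronic energy at B3LYP-D3(BJ)/ma-def2-SVP (with p functions on hydrogen) in a conductor-like polarizable continuum model of water lies 4.8 kcal/mol above the minimum at the reactant end of the path; C9-N6 measures 2.40 Å (bond order 0.03), C9-C7 measures 1.62 Å (0.82), N6-Cl5 measures 1.98 Å (0.83).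

Where on this stretch does the transition state lie? The transition state comes at 31% of the stretch of the path in which the bonds change.

How high does that transition state stand? The calculation gives a 13.7 kcal/mol barrier at B3LYP-D3(BJ)/ma-def2-SVP (with p functions on hydrogen) in a conductor-like polarizable continuum model of water, in electronic energy, above the minimum at the reactant end of the path. Beside it stands a 22.5 kcal/mol barrier at ωB97M-V/def2-TZVP//B3LYP-D3(BJ)/ma-def2-SVP (with p functions on hydrogen) in a conductor-like polarizable continuum model of water, in electronic energy, above the minimum at the reactant end of the path.

How far have the three forming and breaking bonds come at that point? Early or late is judged here by the bond orders: on average the three forming and breaking bonds have come 41% of their way at the transition state (early under 40%, late over 60%), which makes it central; the place on the way, in per cent of the stretch, is a second measure.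

Which stands further on at the transition state, N6-Cl5 or C9-N6? N6-Cl5 is further along than C9-N6 at the transition state. And how do C9-C7 and N6-Cl5 compare at that same point? At the transition state, C9-C7 is less advanced than N6-Cl5.

Do C9-C7, N6-Cl5 and C9-N6 change together or one after the other? Along the path N6-Cl5 changes before C9-N6, and along the path C9-C7 changes before C9-N6. Along the path the bonds change in one stage.

At what share of the stretch does each of these three bonds reach the midpoint of its change? N6-Cl5 has made half of its change by 27% of the stretch of the path in which the bonds change; C9-C7 has made half of its change by 34% of that stretch; C9-N6 has made half of its change by 59% of that stretch.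

On the far side of the transition state, the atoms to look at are C9 and N6, with the same three bonds C9-N6, C9-C7 and N6-Cl5: 50% of the way along the stretch of the path in which the bonds change, the electronic energy at B3LYP-D3(BJ)/ma-def2-SVP (with p functions on hydrogen) in a conductor-like polarizable continuum model of water lies 5.7 kcal/mol above the minimum at the reactant end of the path; C9-N6 measures 2.11 Å (bond order 0.38), C9-C7 measures 2.06 Å (0.22), N6-Cl5 measures 2.59 Å (0.08).

At 50% of that stretch the path is not yet at its end: the energy there lies 53.5 kcal/mol above the minimum at the product end of the path. The step as a whole comes to a -47.8 kcal/mol reaction energy at B3LYP-D3(BJ)/ma-def2-SVP (with p functions on hydrogen) in a conductor-like polarizable continuum model of water, in electronic energy, between the minima at the two ends of the path. On the same geometries the more reliable ωB97M-V/def2-TZVP gives this step a reaction energy of -40.1 kcal/mol.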